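`CO[C:5](=O)[C@@:1]1(C)[CH:2]=[CH:9][CH:3]=[C:4]1CC#N`

Bonds to make and break: C5-C4 and C5-C1, in `CO[C:5](=O)[C@@:1]1(C)[CH:2]=[CH:9][CH:3]=[C:4]1CC#N>>CO[C:5](=O)[C@@:4]1(CC#N)[C:1](C)=[CH:2][CH:9]=[CH:3]1`. As drawn, from left to right, this step is a [1,5]-sigmatropic shift of an acyl group around a cyclopentadiene ring.

The reactant is a methyl ester on a five-membered carbon ring. Round the ring the atoms run C1, C2, C9, C3, C4, and back to C1. C1 is the saturated ring atom, with four single bonds: to its ring neighbours C2 and C4, to a methyl group, and to C5, the carbonyl carbon of the ester group. Those four groups are all different, and C1 is drawn as a stereocentre. C5 carries its carbonyl oxygen and a methoxy oxygen. C2, C9 and C3 each carry one hydrogen. C4 has three neighbours: C3, C1 and the methylene end of a cyanomethyl group. As drawn, C9-C2 and C4-C3 are the ring's double bonds, and C1-C2 and C3-C9 are single bonds.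

C1 and C4 are bonded to each other in both structures, so the two attachment points of C5 are adjacent ring atoms. C5-C1 breaks and C5-C4 forms. C5 is bonded to three atoms on each side of the arrow: its two oxygens and one ring carbon.

Four ring bonds change order in the same step. C9-C2 drops to a single bond, and C4-C3 drops to a single bond. C1-C2 rises to a double bond, and C3-C9 rises to a double bond. The methyl group, the cyanomethyl group and the two oxygens of the ester keep their own bonds.

New in the product: C4 is now the saturated ring atom and the stereocentre, bearing the ester group and the cyanomethyl group beside its ring neighbours C1 and C3, while C1 is a doubly bonded ring carbon bearing the methyl group.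

Counted from the reactant at its lowest located minimum; in this class one molecule passes through the saddle point; all at B3LYP-D3(BJ)/def2-SVP, geometries and harmonic frequencies too, as an ideal gas at 298.15 K and 1 atm. From electronic to Gibbs free energy a barrier adds three changes: zero-point energy, thermal enthalpy, and entropy times minus the temperature. The barrier goes from 31.1 kcal/mol in electronic energy to 30.4 kcal/mol in free energy: by -0.7 kcal/mol. In the 145 reactions counted for this class the median correction is -0.6 kcal/mol, four in five from -1.4 kcal/mol to +0.1 kcal/mol; here it lies inside that range. What to try on a further reaction of the class: take off 0.6 kcal/mol, allow a margin of 0.8 kcal/mol; at least four cases in five stayed inside that. Here: 30.5 kcal/mol with the median correction, 30.4 kcal/mol by the calculation: 0.1 kcal/mol apart, inside the margin.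

How often such an estimate holds was counted on some computed cases of the class; for further cases it may hold less often.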